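`[CH:5]#[N+:2][NH-:6].COC(OC)[C:8]1=[CH:4]CCC1`

We start with the ring of five reacting atoms at the saddle point, C5, N2, N6, C4 and C8, and we write the whole step on the board: `[CH:5]#[N+:2][NH-:6].COC(OC)[C:8]1=[CH:4]CCC1>>COC(OC)[C@:8]12CCC[C@H:4]1[NH:6][N:2]=[CH:5]2`. As drawn, from left to right, this step is a 1,3-dipolar cycloaddition of a nitrile imine to an alkene.

Let us read the drawing from left to right. In the smaller molecule, C5 is a terminal carbon with a triple bond to N2, N2 carries a formal plus charge and N6 a formal minus charge. The other molecule has the double bond C8-C4 in a five-membered ring, and C8 also bears the carbon with two methoxy groups. On the right, those formal charges are gone. C5-C8 is a new bond, N6-C4 is a new bond, C8-C4 drops to a single bond, and C5-N2 is drawn double.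

We optimise the saddle point and the minima on both sides at B3LYP-D3(BJ)/def2-SVP, in the gas phase. Every other level here is a single point on those structures. How high does the saddle point stand above the two separated molecules? How far does that number differ from one level to another?

For the whole board, unless something else is named, barriers are counted from the separated molecules and given in electronic energy, in the gas phase, at B3LYP-D3(BJ)/def2-SVP.

We take the shifts before the barriers themselves, level by level. On our opening line, in electronic energy in the gas phase, the change from B3LYP-D3(BJ)/def2-SVP to B3LYP/6-31G(d)//B3LYP-D3(BJ)/def2-SVP raises the barrier, counted from the separated molecules, by 7.6 kcal/mol. On the next line, in electronic energy in the gas phase, the change from B3LYP-D3(BJ)/def2-SVP to B3LYP-D3(BJ)/def2-TZVP//B3LYP-D3(BJ)/def2-SVP raises the barrier, counted from the separated molecules, by 3.1 kcal/mol. We move along the board, and in electronic energy in the gas phase, the change from B3LYP-D3(BJ)/def2-SVP to M06-2X/6-311+G(d,p)//B3LYP-D3(BJ)/def2-SVP raises the barrier, counted from the separated molecules, by 2.8 kcal/mol. Below that we note that in electronic energy in the gas phase, the change from B3LYP-D3(BJ)/def2-SVP to M06-2X/6-31G(d)//B3LYP-D3(BJ)/def2-SVP raises the barrier, counted from the separated molecules, by 1.7 kcal/mol. On the closing line, in electronic energy in the gas phase, the change from B3LYP-D3(BJ)/def2-SVP to PBE0-D3(BJ)/def2-SVP//B3LYP-D3(BJ)/def2-SVP moves the barrier, counted from the separated molecules, by 0.0 kcal/mol: the two values count as about the same.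

Now we write the barriers themselves, starting from the level of the optimisation, where the calculation gives a 4.4 kcal/mol barrier above the separated molecules, in electronic energy at B3LYP-D3(BJ)/def2-SVP in the gas phase. Then, in the order of the shifts, our list has a 12.0 kcal/mol barrier above the separated molecules, in electronic energy at B3LYP/6-31G(d)//B3LYP-D3(BJ)/def2-SVP in the gas phase. Beneath it stands a 7.5 kcal/mol barrier above the separated molecules, in electronic energy at B3LYP-D3(BJ)/def2-TZVP//B3LYP-D3(BJ)/def2-SVP in the gas phase. The next entry is a 7.2 kcal/mol barrier above the separated molecules, in electronic energy at M06-2X/6-311+G(d,p)//B3LYP-D3(BJ)/def2-SVP in the gas phase. After that we have a 6.1 kcal/mol barrier above the separated molecules, in electronic energy at M06-2X/6-31G(d)//B3LYP-D3(BJ)/def2-SVP in the gas phase. The list closes with a 4.4 kcal/mol barrier above the separated molecules, in electronic energy at PBE0-D3(BJ)/def2-SVP//B3LYP-D3(BJ)/def2-SVP in the gas phase.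

We turn now to the far end of the step, the product `COC(OC)[C@@]12C=NN[C@@H]1CCC2`, and ask what each level gives for the whole reaction. The opening entry is a reaction energy of -63.3 kcal/mol between the separate, relaxed molecules of the two sides, in electronic energy at B3LYP-D3(BJ)/def2-SVP in the gas phase. Beside it we place a reaction energy of -56.5 kcal/mol between the separate, relaxed molecules of the two sides, in electronic energy at B3LYP/6-31G(d)//B3LYP-D3(BJ)/def2-SVP in the gas phase. Next on the board comes a reaction energy of -56.3 kcal/mol between the separate, relaxed molecules of the two sides, in electronic energy at B3LYP-D3(BJ)/def2-TZVP//B3LYP-D3(BJ)/def2-SVP in the gas phase. We continue with a reaction energy of -68.2 kcal/mol between the separate, relaxed molecules of the two sides, in electronic energy at M06-2X/6-311+G(d,p)//B3LYP-D3(BJ)/def2-SVP in the gas phase. Under that stands a reaction energy of -71.8 kcal/mol between the separate, relaxed molecules of the two sides, in electronic energy at M06-2X/6-31G(d)//B3LYP-D3(BJ)/def2-SVP in the gas phase. Our list ends with a reaction energy of -72.1 kcal/mol between the separate, relaxed molecules of the two sides, in electronic energy at PBE0-D3(BJ)/def2-SVP//B3LYP-D3(BJ)/def2-SVP in the gas phase.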